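The forecaster saw the structures, the list of bonds that change, and what was being asked; it saw no energy and no distance from the calculation. The reaction as drawn is `c12oc(N([C:2](=[O:7])[O:9][C:4](C)([CH3:5])C)c3ccc(cc3)OC)c(c2c(CO)cnc1C)Nc1ncccc1>>COc1ccc(cc1)N([C:2]([OH:7])=[O:9])c1oc2c(c(cnc2C)CO)c1Nc1ccccn1.C[C:4](=[CH2:5])C`. The reaction is a loss of isobutene from a tert-butyl carbamate.

In the reactant the nitrogen carries three groups: a benzene ring with a methoxy group, a carbon of the fused furan ring, and the carbonyl carbon C2. The next carbon of the furan ring carries an amino link to a pyridine ring. C2 holds O7 as its carbonyl oxygen and O9 as its ester oxygen. O9 is joined to C4, a carbon with three methyl groups, and C5 is one of those methyl carbons, with H5 on it. Three bonds are marked: O7-H5 forms, while O9-C4 and C5-H5 break. C2-O7 drops to a single bond, and C2-O9 and C4-C5 each rise to a double bond.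

The forecaster pictured one concerted move, with O7 pulling H5 off C5 and O9-C4 breaking. It reasoned that O9-C4 would stretch far and that C4 would take on cationic character. It argued that the three alkyl groups on C4 would support that character, which should keep the barrier down. The forecaster thought the two rings on the nitrogen would compete for its lone pair. It expected O7 to be slightly less basic and the carbamate to be a better leaving group, and it judged that these effects would roughly cancel. The forecaster reasoned that the gas phase would give no support to the charge separation, and it concluded that this would raise the barrier. It judged that loosening of the breaking bond would offset the entropy lost in the tight cyclic arrangement. The forecaster expected the proton to move late within an ion-pair-like arrangement. It also expected H5 to stand roughly central between C5 and O7, with the two distances close to one another.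

Now the calculation. The source of both energies and geometries is the neural network potential OrbMol v2. The potential aims to copy ωB97M-V/def2-TZVPD. The electronic energies were corrected by a small network trained on like steps at the potential's target DFT level. The zero is the minimum on the reactant side, in gas-phase free energy (low modes after Grimme, 298 K, 1 atm).

The calculation puts the step at an activation barrier of 35.8 kcal/mol. The blind forecast of 35.0 kcal/mol for the barrier proved 0.8 kcal/mol too low. For the step as a whole, next comes an 8.7 kcal/mol reaction energy between the minima at either end, with the products still together as one complex. A single starting conformer lies behind the barrier.

Now the bonds at the heart of the step. The bond to the departing group appears as O9-C4 at 1.47 Å at the reactant end, then as O9-C4 at 2.20 Å at the saddle. Wiberg bond orders come from GFN2-xTB. The three bonds that form or break show O9-C4 with a bond order of 0.19 at the saddle, C5-H5 with a bond order of 0.53 and O7-H5 with a bond order of 0.29. Next to these stand C2-O7 with a bond order of 1.35, C2-O9 with a bond order of 1.47 and C4-C5 with a bond order of 1.37.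

Then the hydrogen itself. On the methyl side, the computation shows C5-H5 at 1.09 Å in the path's first minimum, next to C5-H5 at 1.26 Å at the transition state. The guess of 1.30 Å for C5-H5 came out 0.04 Å too long. On the oxygen side, the computed structures show O7-H5 measuring 0.98 Å at the product end of the path, beside an O7-H5 separation of 1.40 Å in the transition structure. For this distance, the forecast of 1.32 Å for O7-H5 turned out 0.08 Å too short. The correction enters the electronic energy only, and the thermal terms are the potential's own.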